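On the left of `C[Si](C)(C)Cc1cc[c:2]([N+:4]#[C-:9])cc1>>C[Si](C)(C)Cc1cc[c:2]([C:9]#[N:4])cc1`, the ring carbon C2 bears an isocyano group. Its nitrogen, N4, is bonded to C2 and joined by a triple bond to the terminal carbon C9, which carries nothing further. As drawn, N4 has a formal positive charge and C9 a formal negative charge. The two ring carbons next to C2 each bear one hydrogen, so the isocyano group has no substituent beside it on the ring. The only other group stands para to C2: a methylene carbon attached to the ring and to a silicon atom, which bears three methyl groups. This trimethylsilylmethyl group appears unchanged on both sides of the arrow, and the ring keeps its six carbons. The right side holds the same atoms in a different connection, so reactant and product are isomers. C2 now bears a cyano group: C9 stands on the ring, N4 is the terminal atom, and the triple bond between these two remains. The formal charges are absent from this structure. Comparing the two drawings, one bond must form and one must break. C2-C9 forms and C2-N4 breaks, and no other bond changes. The two-atom unit therefore stays intact as drawn and changes the end by which it is attached to the ring. No further reagent appears in the equation, so the whole change takes place within one molecule. How high is the saddle point between these two structures? Energies are electronic, at B3LYP-D3(BJ)/def2-SVP; the barrier is counted from the minimum at the reactant end of the path; each number in a solvent rests on single points at the gas-phase geometries and is set against the gas phase; 0.5 kcal/mol or less counts as about the same. For this change of attachment from N4 to C9, the calculation gives a barrier of 41.8 kcal/mol in the gas phase. In the conductor-like model acetonitrile leaves the barrier unchanged to the tenth of a kcal/mol and toluene leaves it unchanged to the tenth of a kcal/mol: both count as about the same as in the gas phase. In SMD acetonitrile lowers the barrier by 0.8 kcal/mol and toluene lowers it by 0.4 kcal/mol: the second counts as about the same as in the gas phase. The two continuum models part most for acetonitrile: SMD gives a barrier 0.8 kcal/mol lower than the conductor-like model. The charges are IAO charges. The labelled atoms are the ring carbon C2, the nitrogen N4 and the carbon C9 of the isocyano group as drawn, and at them C2-C9 forms and C2-N4 breaks. At the transition state the labelled atoms bear about as much charge, signs aside, as at the reactant end of the path. Take 100 steps computed alike whose labelled atoms bear about as much charge, signs aside, at the transition state: acetonitrile in the conductor-like model lowers the barrier in 51 of them, leaves it about the same in 33 and raises it in 16; this step is among the 33 with about the same barrier; in SMD acetonitrile lowers this step's barrier.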